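When people quote "the barrier" of a step like this one, which of the many possible numbers do they mean?

Start with the drawing: `CC(C)c1cc[c:1](-[c:2]2[n:3][o:9][c:7](=O)[o:4]2)cc1>>CC(C)c1cc[c:1]([N:3]=[C:2]=[O:4])cc1.O=[C:7]=[O:9]`. The molecule on the left is a dioxazolone, a five-membered ring with a para-isopropylphenyl group on it. C2 carries that aryl group through C1. N3 is bonded to O9, and C7 carries a carbonyl oxygen between O9 and O4. On the right, C1 sits on N3, C2 stands between N3 and O4, and O9 has left with C7 as carbon dioxide. Reading the two sides against each other, C1-N3 forms, and C1-C2, N3-O9 and C7-O4 break. As drawn, from left to right, this step is a loss of carbon dioxide from a dioxazolone to an isocyanate (the Lossen type).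

Before any number, take a blind forecast made from the structures alone. The forecaster reasoned that the nitrogen-oxygen single bond should be weak and that carbon dioxide would be a very stable fragment to release. It argued that the aryl ring would have to swing over to N3 as two other bonds lengthened, and that this should make the step costly. The forecaster thought that carbon dioxide and the conjugated isocyanate would lie well below the ring.

Now for the numbers, beginning with a convention: unless something else is named, an energy here is an electronic energy at ωB97M-V/def2-TZVP on geometries from B3LYP-D3(BJ)/def2-SVP in the gas phase, and a barrier is counted from the reactant at its lowest located minimum. For the climb to the saddle point, the calculation arrives at a barrier in electronic energy above the reactant at its lowest located minimum at ωB97M-V/def2-TZVP//B3LYP-D3(BJ)/def2-SVP in the gas phase that comes to 45.0 kcal/mol. The blind forecast of 40.0 kcal/mol for the barrier in electronic energy above the reactant at its lowest located minimum at ωB97M-V/def2-TZVP//B3LYP-D3(BJ)/def2-SVP in the gas phase lies 5.0 kcal/mol under the calculated value. Between the two sides of the step stands a reaction energy in electronic energy between the separate, relaxed molecules of the two sides at ωB97M-V/def2-TZVP//B3LYP-D3(BJ)/def2-SVP in the gas phase that comes to -37.1 kcal/mol. The blind forecast of -58.0 kcal/mol for the reaction energy in electronic energy between the separate, relaxed molecules of the two sides at ωB97M-V/def2-TZVP//B3LYP-D3(BJ)/def2-SVP in the gas phase lies 20.9 kcal/mol under the calculated value.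

Keep the same saddle point and change the kind of energy. Adding the vibrational ground state, we reach a barrier in electronic energy with zero-point energy above the reactant at its lowest located minimum at ωB97M-V/def2-TZVP//B3LYP-D3(BJ)/def2-SVP in the gas phase that comes to 41.8 kcal/mol. Next comes a barrier in enthalpy above the reactant at its lowest located minimum at ωB97M-V/def2-TZVP//B3LYP-D3(BJ)/def2-SVP in the gas phase that comes to 42.5 kcal/mol.

The free energy of activation is the difference in Gibbs free energy between the saddle point and the reactant, the quantity that enters the rate expression of transition state theory. Here the value is a barrier in free energy (harmonic, 1 atm) above the reactant at its lowest located minimum at ωB97M-V/def2-TZVP//B3LYP-D3(BJ)/def2-SVP in the gas phase that comes to 40.4 kcal/mol. Its counterpart with the soft vibrations handled separately is a barrier in free energy (low modes after Grimme, 1 atm) above the reactant at its lowest located minimum at ωB97M-V/def2-TZVP//B3LYP-D3(BJ)/def2-SVP in the gas phase that comes to 40.9 kcal/mol. Changing the standard state leaves us with a barrier in free energy (harmonic, 1 M) above the reactant at its lowest located minimum at ωB97M-V/def2-TZVP//B3LYP-D3(BJ)/def2-SVP in the gas phase that comes to 40.4 kcal/mol and a barrier in free energy (low modes after Grimme, 1 M) above the reactant at its lowest located minimum at ωB97M-V/def2-TZVP//B3LYP-D3(BJ)/def2-SVP in the gas phase that comes to 40.9 kcal/mol.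

Finally, keep the geometries and change the method. With the saddle point and the minima on both sides kept as optimised at B3LYP-D3(BJ)/def2-SVP, the barrier in electronic energy above the reactant at its lowest located minimum in the gas phase comes to 42.0 kcal/mol at B3LYP-D3(BJ)/def2-SVP, 47.1 kcal/mol at M06-2X/6-311+G(d,p), 52.7 kcal/mol at M06-2X/6-31G(d), 49.4 kcal/mol at PBE0-D3(BJ)/def2-SVP and 45.0 kcal/mol at ωB97M-V/def2-TZVP. Take the comparisons with the geometry's own method one at a time. The first: set against B3LYP-D3(BJ)/def2-SVP, PBE0-D3(BJ)/def2-SVP//B3LYP-D3(BJ)/def2-SVP raises the barrier, counted from the reactant at its lowest located minimum, by 7.4 kcal/mol, both in electronic energy in the gas phase. The second: set against B3LYP-D3(BJ)/def2-SVP, M06-2X/6-31G(d)//B3LYP-D3(BJ)/def2-SVP raises the barrier, counted from the reactant at its lowest located minimum, by 10.7 kcal/mol, both in electronic energy in the gas phase. The third: set against B3LYP-D3(BJ)/def2-SVP, M06-2X/6-311+G(d,p)//B3LYP-D3(BJ)/def2-SVP raises the barrier, counted from the reactant at its lowest located minimum, by 5.1 kcal/mol, both in electronic energy in the gas phase.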